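Let us begin with what is drawn on the board. The azide `CC[N:5]=[N+:7]=[N-:3]` carries an ethyl group on N5; N7 sits in the middle with the formal positive charge, and the terminal N3 bears the formal negative charge. The alkene `[CH2:1]=[C:9](C)C` has two methyl groups on C9, while C1 is a plain methylene end. In the product `CC[N:5]1[CH2:1][C:9](C)(C)[N:3]=[N:7]1` a five-membered ring is drawn. The new bonds are N5-C1 and N3-C9, and C1-C9 and N5-N7 each drop to a single bond. The carbon with the two methyl groups thus ends up next to N3, and the methylene end next to the nitrogen that bears the ethyl group.

What would one expect from this alone? The forecaster pictured both new bonds closing in a single step. It reasoned that the methyl groups on C9 push the alkene's filled orbital up and should help the reaction along. It also thought that the same groups would get in the way of N3 as it approaches C9. The ethyl group was expected to matter hardly at all. The forecaster concluded that the hindrance should slightly outweigh the help, so that the barrier would lie a shade above that of the unsubstituted parent pair. For the reaction energy, the forecaster argued that trading pi bonds for sigma bonds should pay well, but that the ring and its quaternary carbon would take back some of that gain.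

Now we need energies, and first a convention: the level is ωB97M-V/def2-TZVP//B3LYP-D3(BJ)/def2-SVP in the gas phase and the energies are given in electronic energy, unless something else is named; a barrier is counted from the separated molecules. For our saddle point the calculation finds a barrier of 21.6 kcal/mol in electronic energy above the separated molecules at ωB97M-V/def2-TZVP//B3LYP-D3(BJ)/def2-SVP in the gas phase. On this height, the blind forecast of 21.0 kcal/mol for the barrier in electronic energy above the separated molecules at ωB97M-V/def2-TZVP//B3LYP-D3(BJ)/def2-SVP in the gas phase came out 0.6 kcal/mol too low, which counts as a hit. The other side of the step shows a reaction energy in electronic energy between the separate, relaxed molecules of the two sides at ωB97M-V/def2-TZVP//B3LYP-D3(BJ)/def2-SVP in the gas phase that comes to -32.0 kcal/mol. The blind forecast of -30.0 kcal/mol for the reaction energy in electronic energy between the separate, relaxed molecules of the two sides at ωB97M-V/def2-TZVP//B3LYP-D3(BJ)/def2-SVP in the gas phase came out 2.0 kcal/mol too high, which counts as a hit.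

The same saddle point can be quoted in other kinds of energy, and we walk through them one by one. With the vibrational ground level included we have a barrier of 22.6 kcal/mol in electronic energy with zero-point energy above the separated molecules at ωB97M-V/def2-TZVP//B3LYP-D3(BJ)/def2-SVP in the gas phase. Next, going from electronic energy to enthalpy at B3LYP-D3(BJ)/def2-SVP in the gas phase moves the barrier, counted from the separated molecules, by 0.4 kcal/mol, which counts as about the same. Then comes the free energy: going from electronic energy to free energy (harmonic, 1 atm) at B3LYP-D3(BJ)/def2-SVP in the gas phase raises the barrier, counted from the separated molecules, by 13.1 kcal/mol. The number that goes on the board is a barrier of 34.7 kcal/mol in free energy (harmonic, 1 atm) above the separated molecules at ωB97M-V/def2-TZVP//B3LYP-D3(BJ)/def2-SVP in the gas phase. In the treatment of low modes after Grimme, each vibration's entropy lies between that of a harmonic oscillator and that of a free rotor, the softer the vibration the closer to the rotor, while zero-point energy and enthalpy stay harmonic. Treated that way, the step has a barrier of 35.2 kcal/mol in free energy (low modes after Grimme, 1 atm) above the separated molecules at ωB97M-V/def2-TZVP//B3LYP-D3(BJ)/def2-SVP in the gas phase. Last we change the standard state and write down a barrier of 33.3 kcal/mol in free energy (low modes after Grimme, 1 M) above the separated molecules at ωB97M-V/def2-TZVP//B3LYP-D3(BJ)/def2-SVP in the gas phase.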